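A: `CC(C)c1ccc(COCc2c3cccnc3[c:4](O)[c:2](-[c:1]3[c:6]4[cH:3]cccc4cn[cH:7]3)[cH:8]2)cc1`, case A. Start at the end with the isopropyl group on a benzene ring. Opposite that group, a methylene, an ether oxygen and a second methylene lead to the carbocyclic ring of a quinoline, and C2 on that ring joins C1 of an isoquinoline. That bond, C1-C2, is the moving part. Of the four atoms beside the axis of case A, C7 bears a hydrogen, C6 belongs to a fused ring, C8 bears a hydrogen and C4 bears a hydroxy group.

B: Where do the geometries and energies come from?

A: Both energies and geometries were computed with OrbMol v2 (a neural network potential).

B: `O=c1c[cH:16][c:13](-[c:10]2[cH:11]ccc3ccc[cH:14][c:15]32)[c:12](O)c(O)c1O`, case B. From the carbonyl oxygen, walk round a seven-membered ring that carries three hydroxy groups in a row, as far as C13, where C10 of a naphthalene is attached. C10-C13 is the moving part. Next to the axis of case B, C11 bears a hydrogen, C15 belongs to a fused ring, C16 bears a hydrogen and C12 bears a hydroxy group.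

A: `c1ccc(-n2nc[c:17]3c2nc[cH:23][c:18]3-[c:20]2[cH:19]ncn[c:24]2[NH2:22])nc1`, case C. Begin at the pyridine ring at the far end. Its carbon beside nitrogen is bonded to a nitrogen of a five-membered ring, and that ring is fused to a second pyridine ring. C18 on the second pyridine ring holds C20 of a pyrimidine, and C20-C18 is the moving part. Of the four atoms beside the axis of case C, C24 bears an amino group, C19 bears a hydrogen, C17 belongs to a fused ring and C23 bears a hydrogen.

B: Three drawings, each with one marked axis. In each the step is a turn about the bond that joins two aromatic rings, through the flat form.

A: How do the barriers rank?

B: Go in drawing order. Going through the plane brings C6 of case A past C8 and C7 past C4. At the transition state the angle between the two ring planes of case A comes to 11°; it is about 60° in the form it leaves and about 70° in the form it reaches. Where C6 of case A passes C8, the nearest approach is H3···H8 at 1.61 Å. H3 sits on the isoquinoline carbon beside C6, and H8 sits on C8. Barriers count from the first minimum, as gas-phase electronic energy. The path about C1-C2 crosses a saddle point 15.7 kcal/mol above the start for case A. One starting conformer of each molecule was followed. The end minus the start of case A is 0.7 kcal/mol, too little to call one the lower.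

A: What stands behind those energies?

B: The potential approximates ωB97M-V with def2-TZVPD.

A: Now the seven-membered ring. At the saddle point C15 of case B faces C16 and C11 faces C12. The angle between the two ring planes of case B is about 70° in the form it leaves, 17° in the transition structure and about 70° in the form it reaches. Where C15 of case B passes C16, H14···H16 closes to 1.64 Å at the saddle. H14 belongs to the naphthalene carbon beside C15, and H16 belongs to C16. The top of this path is a saddle point 23.9 kcal/mol above the start for case B. End minus start of case B is 0.2 kcal/mol, too little to call one the lower.

B: And the pyrimidine. In the flat form of case C C24 lines up with C23, and C19 with C17. The twist of one ring against the other of case C goes from about 50° in the form it leaves to 7° in the transition structure and to about 50° in the form it reaches. Where C24 of case C passes C23, H22···H23 closes to 1.79 Å at the saddle point. H22 is on the amino nitrogen, and H23 is on C23. This climb ends at a saddle point 9.9 kcal/mol above the start for case C. The end minus the start of case C comes to 0.0 kcal/mol, and the two count as level.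

A: Each molecule has a single computed saddle point here, and others may exist.

B: Look also at the far ends of the drawings, with the ether chain in case A and the pyridine ring in case C. The molecules differ in more than the groups next to the axis.

A: Now the three saddle points in one line.

B: Ranked by rising barrier: case C, case A, case B.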